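Let us start with what the two paths share: the starting molecules and the bonds drawn as forming. Before any energy comes up, I want you to read the reaction as drawn, with its reacting atoms labelled: `C[c:9]1o[c:7](C)[cH:1][cH:5]1.c1coc([CH:3]=[O:8])n1>>C[C@@:9]12O[C@@:7](C)([CH:1]=[CH:5]1)[O:8][C@H:3]2c1ncco1`.

Take one molecule at a time, beginning with `C[c:9]1o[c:7](C)[cH:1][cH:5]1`. What do you see? A five-membered ring of four carbons and one oxygen, with a methyl group on C9 and another on C7. Both of those carbons are joined to the ring oxygen. Going round the ring from C7 you meet C1, then C5, then C9.

Now the partner, `c1coc([CH:3]=[O:8])n1`. The part to watch is the aldehyde group, where C3 is doubly bonded to O8. C3 also hangs on another five-membered ring, one that holds a nitrogen and an oxygen.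

Which bonds have to form? Two of them: C9-C3 and C7-O8. Each end of the aldehyde group goes to one of the carbons that carry a methyl group. Read the atoms round in order and you get C9, C5, C1, C7, O8, C3: the reacting atoms form a ring of six atoms at the transition state.

What else changes in the drawing? C9-C5 drops to a single bond. C1-C7 drops to a single bond. C5-C1 rises to a double bond. C3-O8 drops to a single bond. In the product the old ring oxygen still bridges C9 and C7, while C3 and O8 make up a second bridge between those two carbons. Count the neighbours as well: C9 and C7 start with three each and end with four.

Where is the fork, then? The bonds are the same on both paths, and the difference lies in the name: one path goes by endo, the other by exo. The endo path ends at `C[C@@:7]12[CH:1]=[CH:5][C@@:9](C)(O1)[C@H:3](c1ncco1)[O:8]2`, and the exo path ends at `C[C@:7]12[CH:1]=[CH:5][C@:9](C)(O1)[C@H:3](c1ncco1)[O:8]2`. Compare the two drawings and you find the handedness marks at C9 and C7 swapped, with the mark at C3 written alike.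

That leaves three questions open. How far along each path does its transition state stand? How high is each barrier? And what, if anything, tells the two transition states apart?

For the first question you need a measure of bonding, and here by bond order is meant the Wiberg bond order in the IAO basis, by charge the IAO charge, at B3LYP-D3(BJ)/def2-SVP. On that measure, the transition state is central in both paths.

Now for the heights, with one convention for all that comes: unless the sentence names something else, read every energy as electronic energy at ωB97M-V/def2-TZVP on geometries from B3LYP-D3(BJ)/def2-SVP in the gas phase and every barrier as measured from the separated molecules. What do the two barriers come to? Side by side, going from the endo path to the exo path raises the barrier in electronic energy above the separated molecules at ωB97M-V/def2-TZVP//B3LYP-D3(BJ)/def2-SVP in the gas phase by 1.1 kcal/mol, from 16.4 kcal/mol to 17.5 kcal/mol. And the verdict on those two barriers? In the calculation, the endo path is favoured over the exo path, of the paths computed.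

What sets the two saddle points apart? Look at the atoms that carry the new bonds, C9, C7, C3 and O8, and at how far those bonds have come. The two paths are about the same in the mean share of their change in bond order that the two forming bonds have made, the charge on C9, the charge on C7, the charge on C3, the charge on O8 and the synchronicity, all at the transition state.

And the far end of each path, once the products have relaxed? The reaction energy in electronic energy between the separate, relaxed molecules of the two sides at ωB97M-V/def2-TZVP//B3LYP-D3(BJ)/def2-SVP in the gas phase on the endo path, -2.8 kcal/mol, and that on the exo path, -3.0 kcal/mol, are about the same.

One more pair of barriers remains, from the method that supplied the geometries. The barrier in electronic energy above the separated molecules at B3LYP-D3(BJ)/def2-SVP in the gas phase on the exo path, 17.8 kcal/mol, is higher than that on the endo path, 16.7 kcal/mol.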